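Look at the structures as drawn. The diene `[CH2:4]=[CH:8][C:5](=[CH2:3])C` carries a methyl group on C5, and the diene `[CH2:4]=[CH:8][C:5](=[CH2:3])F` carries a fluoro group on that same carbon. Both meet one partner, `[CH2:7]=[C:6](Cl)C=O`, in which C6 bears a chlorine and an aldehyde group and C7 is a bare methylene end. What must happen? Two new bonds form, C4-C6 and C3-C7, and a ring of six atoms closes in the product. C6-C7, C5-C3 and C4-C8 each drop to a single bond, and C8-C5 rises to a double bond. Where does the change sit? You can see that C5 takes part in neither new bond. It stands directly next to C3, one end of C3-C7.

What did the forecaster make of this? The forecaster reasoned that methyl would be a clean donor and would lift the diene's filled frontier orbital. The forecaster reasoned that fluorine would donate weakly through its lone pairs and would pull the whole filled orbital down through the sigma framework. The forecaster concluded that the fluoro diene would be a poorer partner for an electron-poor alkene. The forecaster expected the methyl member to have the lower barrier, and it guessed a definite size for the gap between the two.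

Energies are given in electronic energy at ωB97M-V/def2-TZVP//B3LYP-D3(BJ)/def2-SVP in the gas phase, unless something else is named, and a barrier is counted from the separated molecules. The blind forecast that the methyl member would have the lower barrier holds: the barrier in electronic energy above the separated molecules at ωB97M-V/def2-TZVP//B3LYP-D3(BJ)/def2-SVP in the gas phase for the methyl member, 14.6 kcal/mol, is lower than that for the fluoro member, 16.2 kcal/mol. As for the size, the blind forecast of 1.5 kcal/mol for the gap by which the methyl member would lie below the other, both barriers taken in electronic energy above the separated molecules at ωB97M-V/def2-TZVP//B3LYP-D3(BJ)/def2-SVP in the gas phase, came out 0.1 kcal/mol too small, which counts as a hit. Where do the two barriers stand from one member to the other? The barrier in electronic energy above the separated molecules at ωB97M-V/def2-TZVP//B3LYP-D3(BJ)/def2-SVP in the gas phase of the fluoro member lies 1.6 kcal/mol above that of the methyl member.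

Now open up the two transition states. Charges are IAO charges and bond orders are Wiberg bond orders in the IAO basis, at B3LYP-D3(BJ)/def2-SVP. The transition state is early in both members. Which new bond stands beside the change? You want C3-C7, through C3. The two members are about the same in the C3-C7 distance, the charge on C4, the charge on C6 and the charge on C7, all at the transition state. Now take the other new bond, C4-C6. C4-C6 at the transition state of the fluoro member, 2.73 Å, is shorter than that bond at the transition state of the methyl member, 2.78 Å.

How do the two new bonds stand within each member? C4-C6 at the transition state of the methyl member, 2.78 Å, is longer than C3-C7, 2.00 Å, and at the transition state of the methyl member, C4-C6 is less advanced than C3-C7. Turn to the fluoro member: C4-C6 at the transition state of the fluoro member, 2.73 Å, is longer than C3-C7, 2.01 Å, and at the transition state of the fluoro member, C4-C6 is less advanced than C3-C7.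

What about the atom beside the change? The charge on C3 at the transition state of the methyl member, -0.25 e, is more positive than that at the transition state of the fluoro member, -0.29 e.

Where does the step end? The reaction energy in electronic energy between the separate, relaxed molecules of the two sides at ωB97M-V/def2-TZVP//B3LYP-D3(BJ)/def2-SVP in the gas phase for the methyl member, -49.2 kcal/mol, and that for the fluoro member, -48.5 kcal/mol, are about the same.

How far does the effect on the barrier hang on the level of theory? The barrier in electronic energy above the separated molecules at B3LYP-D3(BJ)/def2-SVP in the gas phase for the fluoro member, 8.2 kcal/mol, is higher than that for the methyl member, 6.6 kcal/mol.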